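In `c1ccc(CC[C:6]#[CH:2])cc1.C[S:9][OH:5]>>C[S@:9](/[CH:2]=[CH:6]/CCc1ccccc1)=[O:5]`, the bonds that must be made are C2-S9 and C6-H5, and the bond that must break is O5-H5. The alkyne carries a hydrogen on C2 and, on C6, a two-carbon chain ending in a phenyl ring. The sulfenic acid has a methyl group on S9 and an oxygen, O5, that bears H5. In the product, the former H5 stands on C6 and S9 stands on C2. C6-C2, drawn as a triple bond in the alkyne, is drawn as a double bond in the product, and the oxygen is doubly bonded to sulfur and carries no hydrogen. As drawn, S9 and H5 stand on the same side of that double bond. The step drawn here, read from left to right, is a syn addition of a sulfenic acid to an alkyne over five centres, giving the vinyl sulfoxide.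

The saddle point of this step and the minima on both sides were optimised at B3LYP-D3(BJ)/def2-SVP, and every other level in this account is a single point on those structures. Two questions are open. How high does the saddle point lie above the separated molecules, and how far does that number differ from one level to the next? Unless something else is named, an energy here is an electronic energy at B3LYP-D3(BJ)/def2-SVP in the gas phase, and a barrier is counted from the separated molecules.

The shifts come before the barriers themselves, taken one level at a time. The first single point keeps the basis set of the optimisation and takes another functional: in electronic energy in the gas phase, the change from B3LYP-D3(BJ)/def2-SVP to PBE0-D3(BJ)/def2-SVP//B3LYP-D3(BJ)/def2-SVP lowers the barrier, counted from the separated molecules, by 2.4 kcal/mol. The second takes another functional and another basis set: in electronic energy in the gas phase, the change from B3LYP-D3(BJ)/def2-SVP to M06-2X/6-311+G(d,p)//B3LYP-D3(BJ)/def2-SVP raises the barrier, counted from the separated molecules, by 10.0 kcal/mol. The third replaces both again: in electronic energy in the gas phase, the change from B3LYP-D3(BJ)/def2-SVP to ωB97X-D/def2-TZVP//B3LYP-D3(BJ)/def2-SVP raises the barrier, counted from the separated molecules, by 6.8 kcal/mol.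

What, then, are the barriers themselves? The level of the optimisation yields a barrier of 8.4 kcal/mol at B3LYP-D3(BJ)/def2-SVP in the gas phase, in electronic energy, above the separated molecules. In the order of the shifts, the single point with the shared basis set yields a barrier of 6.0 kcal/mol at PBE0-D3(BJ)/def2-SVP//B3LYP-D3(BJ)/def2-SVP in the gas phase, in electronic energy, above the separated molecules. Next in that order stands a barrier of 18.4 kcal/mol at M06-2X/6-311+G(d,p)//B3LYP-D3(BJ)/def2-SVP in the gas phase, in electronic energy, above the separated molecules. The third single point comes out with a barrier of 15.2 kcal/mol at ωB97X-D/def2-TZVP//B3LYP-D3(BJ)/def2-SVP in the gas phase, in electronic energy, above the separated molecules.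

The other end of the path poses its own question: how far apart do the two sides of the reaction lie at each level? For the two sides, the level of the optimisation yields a reaction energy of -26.4 kcal/mol at B3LYP-D3(BJ)/def2-SVP in the gas phase, in electronic energy, between the separate, relaxed molecules of the two sides. The same order of levels continues with a reaction energy of -30.8 kcal/mol at PBE0-D3(BJ)/def2-SVP//B3LYP-D3(BJ)/def2-SVP in the gas phase, in electronic energy, between the separate, relaxed molecules of the two sides. Then comes a reaction energy of -19.7 kcal/mol at M06-2X/6-311+G(d,p)//B3LYP-D3(BJ)/def2-SVP in the gas phase, in electronic energy, between the separate, relaxed molecules of the two sides. The series closes with a reaction energy of -32.4 kcal/mol at ωB97X-D/def2-TZVP//B3LYP-D3(BJ)/def2-SVP in the gas phase, in electronic energy, between the separate, relaxed molecules of the two sides.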